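Bonds to make and break in `O=C(c1cc[c:5]([N+:9]#[C-:8])cc1)C(F)(F)F>>O=C(c1cc[c:5]([C:8]#[N:9])cc1)C(F)(F)F`: C5-C8 forms and C5-N9 breaks. The step drawn here, read from left to right, is a rearrangement of an isocyanide to a nitrile.

Reading the left side: C5 is a carbon of a benzene ring, and N9 is the atom attached to it. N9 carries the formal plus charge and C8 the formal minus charge. The two are joined by a triple bond, with C8 at the open end. On the right side, C5 is attached to C8, C8 is joined to N9 by a triple bond, N9 sits at the open end, and the formal charges are gone. So the two atoms of the group keep their triple bond in the drawing and swap which of them is tied to the ring. The atom that has to end up on C5 starts out bonded to N9 alone.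

The rest of the molecule is drawn the same on both sides. The ring has six carbons, and two of them carry substituents. Across the ring from C5 stands a ketone carbon, double-bonded to oxygen and bonded to a trifluoromethyl group. Note to self: only C5, C8 and N9 carry labels, and those are the atoms to follow.

Things to settle from here. How high is the barrier for moving the ring's attachment from N9 to C8? Does the path have an intermediate stop? Where on the path does the transition state lie? Do C5-C8 and C5-N9 change together or one after the other? And how does the energy of the right side compare with the left?

Conventions for what comes next. The level is B3LYP-D3(BJ)/def2-SVP in the gas phase and the energies are given in electronic energy, unless something else is named; a barrier is counted from the minimum at the reactant end of the path. Bond orders are Wiberg bond orders in the IAO basis and charges are IAO charges. The percentages count along the stretch where the bonds change, and that stretch is part of the path, not all of it.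

On the way up, the place to look is C5, with two distances to keep in view, one to C8 and one to N9. 27% into the stretch of the path in which the bonds change, the electronic energy at B3LYP-D3(BJ)/def2-SVP in the gas phase stands at 31.8 kcal/mol above the minimum at the reactant end of the path; C5-C8 is 2.00 Å long (bond order 0.20), C5-N9 is 1.48 Å long (0.87).

Now the shape of the path and its top. For the shape, the path runs in one stage. As for the location, the transition state lies at 61% of the stretch of the path in which the bonds change, and judged by how far the bond changes have come, the transition state is central. The climb comes out as a 42.6 kcal/mol barrier in electronic energy above the minimum at the reactant end of the path at B3LYP-D3(BJ)/def2-SVP in the gas phase, beside a 37.6 kcal/mol barrier in electronic energy above the minimum at the reactant end of the path at ωB97M-V/def2-TZVP//B3LYP-D3(BJ)/def2-SVP in the gas phase.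

Next, the pacing of the two bonds. C5-C8 reaches half of its change at 53% of the stretch of the path in which the bonds change, and C5-N9 reaches half of its change at 56% of that stretch.

Beyond the transition state, the same two distances at C5 are the ones to read again. 75% into the stretch of the path in which the bonds change, the electronic energy at B3LYP-D3(BJ)/def2-SVP in the gas phase stands at 39.7 kcal/mol above the minimum at the reactant end of the path; C5-C8 is 1.57 Å long (bond order 0.83), C5-N9 is 1.92 Å long (0.27). The point at 75% of that stretch is not the path's end: its energy stands 58.2 kcal/mol above the minimum at the product end of the path. The step has a reaction energy of -18.5 kcal/mol in electronic energy between the minima at the two ends of the path at B3LYP-D3(BJ)/def2-SVP in the gas phase.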